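Put yourself in the forecaster's seat for a moment. The forecaster could see the structures, the bonds that change, the level, the medium and what was asked. It could see no number of the calculation. So let us begin with the drawing that it had: `c1(ccc(cc1)-n1cnc2c(n[c:5]([Cl:8])nc21)-c1occc1)C.c1cccc[c:9]1[O-:1]>>Cc1ccc(cc1)-n1c2c(c(n[c:5]([O:1][c:9]3ccccc3)n2)-c2ccco2)nc1.[Cl-:8]`. The drawing shows an attack of an anionic nucleophile at an aromatic carbon that carries a halogen.

Now read the labels with me. In the substrate, C5 carries Cl8 and stands between two ring nitrogens. A furyl group and a methylphenyl group hang on the fused rings. In the phenoxide, O1 carries the negative charge and is bonded to C9. Between the two sides of the drawing, C5-O1 forms and C5-Cl8 breaks.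

How high should the barrier be? The forecaster reasoned that both nitrogens beside C5 could take up the negative charge in the ring as oxygen adds. The forecaster thought phenoxide a fairly soft nucleophile with a delocalised charge reluctant to leave its ring. The forecaster assumed that the contacts binding the anion to the substrate would be partly given up at the transition state, and that the charge spread over the diaza ring would recover much of that. From all this the forecaster inferred a figure for the barrier.

And what should the transition state look like? The forecaster reasoned that the step would release energy because of a strong new bond to oxygen and a stable chloride anion. The forecaster pictured a transition state resembling the adduct of the two partners. It expected the new carbon-oxygen bond to be fairly well formed there. It expected the carbon-chlorine bond to be stretched moderately beyond its normal length.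

Turning to the calculation, values are gas-phase electronic energy, measured from the complex of both partners, save where noted. The source of both geometries and energies is OrbMol v2, which is a neural network potential.

So how high is the climb? The computation gives a barrier of 13.8 kcal/mol. The blind guess of 15.0 kcal/mol for the barrier lay 1.2 kcal/mol too high. The barrier is that of a single starting conformer.

Next, what do the bonds around C5 look like at the transition state? GFN2-xTB yielded both the charges and the Wiberg bond orders. The two bonds at C5 show a C5-O1 bond order of 0.47 at the transition state and a C5-Cl8 bond order of 0.90. On the phenoxide side you find a C9-O1 bond order of 1.19.

Now you can turn to the lengths, with the new bond as your opening question. The product shows C5-O1 measuring 1.36 Å at the product end, and the computed saddle point shows C5-O1 of length 1.82 Å in the transition structure. The forecast of 1.85 Å for C5-O1 came out 0.03 Å too long.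

What about the bond to chlorine? The reactant has a C5-Cl8 distance of 1.75 Å at the start of the path, and the saddle point has C5-Cl8 measuring 1.78 Å at the saddle. The guess of 2.03 Å for C5-Cl8 lay 0.25 Å too long. The potential stands in for ωB97M-V with def2-TZVPD. To agree with DFT on similar steps, the energy of the saddle point was lowered by three tenths of a kcal/mol.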